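Bonds to track in `c1cc([C+]([CH:8]=[CH2:6])[CH:5]=[CH2:4])co1>>c1cc(C2=[CH:5][CH2:4][CH2:6][CH+:8]2)co1`: C6-C4 is the one to make, C6-C8 and C5-C4 are the ones that lose order, and no bond is broken outright.

The step drawn here, read from left to right, is a 4 pi electrocyclic ring closure of a pentadienyl cation.

Start with the reactant. It is a cation with the formal charge on one unlabelled carbon, and that carbon carries three groups: a furan ring and two vinyl arms. The furan ring is attached through a ring carbon next but one to the oxygen, and its five ring atoms are four carbons and that oxygen. One vinyl arm is C5 and C4, the other C8 and C6. In each arm the inner carbon, C5 or C8, bears one hydrogen and is bonded to the charged carbon, while the outer carbon, C4 or C6, is a methylene end with two hydrogens. The five-carbon chain therefore runs C4, C5, the charged carbon, C8, C6, with the furan ring on its middle atom. The two chain ends, C4 and C6, carry nothing beyond their hydrogens.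

C6-C4 joins those two methylene ends, so a five-membered carbocycle closes. C6-C8 drops to a single bond, and C5-C4 drops to a single bond. In the product, C4 and C6 are ring methylenes, the ring carbon bearing the furan is double-bonded to C5, and C8 bears one hydrogen and the formal positive charge.

Electronic energies in the gas phase, barriers from the reactant at its lowest located minimum; both levels on geometries from B3LYP-D3(BJ)/def2-SVP.

At B3LYP/def2-SVP this step's barrier is 16.1 kcal/mol, at B3LYP-D3(BJ)/def2-SVP 16.1 kcal/mol: a move by 0.0 kcal/mol.

Over 87 steps of the class, computed alike, that change has a median of -1.2 kcal/mol; its middle eight tenths run from -2.3 kcal/mol to -0.2 kcal/mol: this step lies over the upper end of that span.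

What to allow for on a next step of this class computed alike: 1.1 kcal/mol around the barrier at B3LYP/def2-SVP with the class's median added, as in eight of ten or more of these steps.

For this step the sum is 14.9 kcal/mol and the barrier at B3LYP-D3(BJ)/def2-SVP 16.1 kcal/mol: 1.2 kcal/mol apart, outside the allowance; with nothing added the two barriers lie 0.0 kcal/mol apart; this step is itself among the 87 steps counted.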